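`C[C:3](C#N)([CH3:5])[CH2:9][OH:7]`

We begin with the ring of six reacting atoms at the transition state: H5, C5, C3, C9, O7 and H7, in that order around the board. Let us write the whole step out, with its labels:

`C[C:3](C#N)([CH3:5])[CH2:9][OH:7]>>C[C:3](C#N)=[CH2:5].[O:7]=[CH2:9].[H][H]`

Now we read the reactant. The starting molecule `C[C:3]([CH3:5])(C#N)[CH2:9][OH:7]` has a quaternary carbon, C3, which carries the cyano group, a methyl group, the methyl carbon C5 and the methylene carbon C9. The hydroxyl oxygen O7 sits on C9. Reading across to the products, one molecule becomes three: `[CH2:5]=[C:3](C)C#N`, `[CH2:9]=[O:7]` and `[H][H]`. Three bonds break in this one step: C5-H5, O7-H7 and C3-C9. One bond forms, H5-H7. C3-C5 rises to a double bond, and C9-O7 rises to a double bond.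

The saddle point and the minima on both sides were optimised at B3LYP-D3(BJ)/def2-SVP, in the gas phase. Every other level is a single point on those structures. So we have two questions for the board. How high is this saddle point, and how far does that number differ from level to level?

One convention comes first: what follows is electronic energy at B3LYP-D3(BJ)/def2-SVP in the gas phase wherever nothing else is named, with each barrier counted from the minimum at the reactant end of the path. For this step the calculation finds a barrier of 80.9 kcal/mol in electronic energy above the minimum at the reactant end of the path at B3LYP-D3(BJ)/def2-SVP in the gas phase. We then leave the dispersion term off and keep the basis set, and the saddle point comes out with a barrier of 82.4 kcal/mol in electronic energy above the minimum at the reactant end of the path at B3LYP/def2-SVP//B3LYP-D3(BJ)/def2-SVP in the gas phase. Next we take a second functional with a second basis set, and the same saddle point carries a barrier of 91.6 kcal/mol in electronic energy above the minimum at the reactant end of the path at M06-2X/def2-TZVP//B3LYP-D3(BJ)/def2-SVP in the gas phase.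

Now we turn to the product end of the path. Here the geometry's own level has a reaction energy of 46.9 kcal/mol in electronic energy between the minima at the two ends of the path at B3LYP-D3(BJ)/def2-SVP in the gas phase. With the dispersion term left off, we read a reaction energy of 44.2 kcal/mol in electronic energy between the minima at the two ends of the path at B3LYP/def2-SVP//B3LYP-D3(BJ)/def2-SVP in the gas phase. The second functional and basis set give a reaction energy of 52.2 kcal/mol in electronic energy between the minima at the two ends of the path at M06-2X/def2-TZVP//B3LYP-D3(BJ)/def2-SVP in the gas phase.

Let us return to the barrier and take the shifts in the same order. At B3LYP-D3(BJ)/def2-SVP, in electronic energy, the D3(BJ) dispersion term lowers the barrier, counted from the minimum at the reactant end of the path, by 1.5 kcal/mol. For the remaining level, going from B3LYP-D3(BJ)/def2-SVP to M06-2X/def2-TZVP//B3LYP-D3(BJ)/def2-SVP, in electronic energy in the gas phase, raises the barrier, counted from the minimum at the reactant end of the path, by 10.7 kcal/mol.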